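Seeing `C[C:3]([O:7][C@H:1](OC(F)(F)F)[CH:5]=[CH2:6])=[CH2:2]` beside `C[C:3](=[O:7])[CH2:2][CH2:6]/[CH:5]=[CH:1]\OC(F)(F)F`, the forecaster thought of a shift in which both bond changes would pass through one transition state. The drawn structures fix the bookkeeping. O7-C1 breaks and C2-C6 forms. C3-O7 rises to a double bond and C1-C5 rises to a double bond. C2-C3 drops to a single bond and C5-C6 drops to a single bond. A methyl group stands on C3 and a trifluoromethoxy group on C1, and the arrangement of the six reacting atoms asked for is the boat.

The forecaster reasoned that the barrier would balance the carbon-oxygen bond given up against the growing carbonyl group and the new carbon-carbon bond. It expected the methyl group on C3 to bring the barrier down somewhat. The oxygen substituent on C1 could, the forecaster argued, support a partly cationic C1, but it thought that the trifluoromethyl group would drain this oxygen. The forecaster concluded that the acceleration would be small and that the breaking bond should be stretched a good way while the forming bond should still be long. For the energy, the forecaster assumed a chair value for this substrate and expected the boat to cost extra through eclipsing of the two unsaturated fragments and repulsion between the flagpole positions. Since both changes would be partly developed, and one sigma bond would be traded for another, the forecaster judged that the saddle point should be central.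

The optimised saddle point is a ring of six atoms in the boat shape, with a single imaginary frequency of 444i cm-1. In it the calculation finds C2-C6 measuring 2.39 Å at the transition state, a contact that ends as C2-C6 measuring 1.54 Å at the product end of the path. For this distance, the blind forecast of 2.35 Å for C2-C6 at the transition state came out 0.04 Å too short, which counts as a hit. The other reacting bond starts as O7-C1 measuring 1.40 Å at the reactant end of the path and appears as O7-C1 measuring 1.93 Å at the transition state. The forecast of 2.02 Å for O7-C1 came out 0.09 Å too long, which counts as a hit.

How far each bond has come needs a convention: by bond order is meant the Wiberg bond order in the IAO basis, by charge the IAO charge, at B3LYP-D3(BJ)/def2-SVP. On that scale the structure has C2-C6 with a bond order of 0.31 at the transition state and O7-C1 with a bond order of 0.39. Expressed as progress, C2-C6 stands at 30% of its change in bond order, whereas O7-C1 stands at 59% of its change in bond order. The four bonds of the frame appear as C3-O7 with a bond order of 1.36, C1-C5 with a bond order of 1.34 and C2-C3 with a bond order of 1.49, and beside them stands C5-C6 with a bond order of 1.54. In the computed mean, on average the two forming and breaking bonds stand at 45% of their change in bond order. As to the position of the saddle point, the blind forecast that the transition state would be central holds: the saddle point is central.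

The energies remain, and their convention comes before them: the level is ωB97M-V/def2-TZVP//B3LYP-D3(BJ)/def2-SVP in the gas phase and the energies are given in electronic energy with zero-point energy, unless something else is named; a barrier is counted from the minimum at the reactant end of the path. The product end of the path corresponds to a reaction energy of -15.5 kcal/mol in electronic energy with zero-point energy between the minima at the two ends of the path at ωB97M-V/def2-TZVP//B3LYP-D3(BJ)/def2-SVP in the gas phase. A continuum was tested as well: going from the gas phase to the SMD (solvation model based on density) continuum model of acetonitrile at B3LYP-D3(BJ)/def2-SVP, in electronic energy, moves the barrier, counted from the reactant at its lowest located minimum, by 0.2 kcal/mol, which counts as about the same. On the same geometry another functional gives a barrier of 34.0 kcal/mol in electronic energy with zero-point energy above the minimum at the reactant end of the path at M06-2X/6-311+G(d,p)//B3LYP-D3(BJ)/def2-SVP in the gas phase. The reference calculation yields a barrier of 33.7 kcal/mol in electronic energy with zero-point energy above the minimum at the reactant end of the path at ωB97M-V/def2-TZVP//B3LYP-D3(BJ)/def2-SVP in the gas phase. On this height, the blind forecast of 32.0 kcal/mol for the barrier in electronic energy with zero-point energy above the minimum at the reactant end of the path at ωB97M-V/def2-TZVP//B3LYP-D3(BJ)/def2-SVP in the gas phase came out 1.7 kcal/mol too low, which counts as a hit.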